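Exam question: follow the reaction `Br[C:3]#[N+:2][O-:9].CC(=O)[C:6](C)=[CH2:7]>>CC(=O)[C@@:6]1(C)[O:9][N:2]=[C:3](Br)[CH2:7]1` along its path from the reactant end to the product end, and state which bonds change, in what sequence, and how high the barrier is.

As drawn, from left to right, this step is a 1,3-dipolar cycloaddition of a nitrile oxide to an alkene.

At the reactant end of the path the atoms stand as drawn on the left of the arrow. In `Br[C:3]#[N+:2][O-:9]`, C3 carries the bromine and is triply bonded to N2, N2 carries a formal positive charge, and O9, bonded to N2, carries a formal negative charge. In `CC(=O)[C:6](C)=[CH2:7]`, C6 carries a methyl group and an acetyl group and is double-bonded to C7, the methylene end.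

In the product, `CC(=O)[C@@:6]1(C)[O:9][N:2]=[C:3](Br)[CH2:7]1`, two new bonds are present, C3-C7 and O9-C6, and they close a ring of five atoms: C3, C7, C6, O9 and N2. The triple bond C3-N2 of the left side is drawn as a double bond on the right, C7-C6 drops to a single bond, and O9-N2 is drawn as a single bond on both sides. C3 keeps its bromine, and C6 keeps its methyl and acetyl groups.

Two conventions are needed to follow this path. Unless something else is named, an energy here is an electronic energy at B3LYP-D3(BJ)/def2-SVP in the gas phase and a barrier is counted from the complex of the two partners. The bond orders are of Wiberg's kind, in the IAO basis and the charges are IAO charges.

Where does the transition state lie? The transition state is reached at 23% of the stretch of the path in which the bonds change. The atoms to look at there are C3 and C7, and O9 and C6: at 23% of the stretch of the path in which the bonds change, the electronic energy at B3LYP-D3(BJ)/def2-SVP in the gas phase is 9.4 kcal/mol above the complex of the two partners, with C3-C7 at 2.25 Å (bond order 0.26), O9-C6 at 2.53 Å (0.13). For this saddle point the calculation gives a barrier of 9.4 kcal/mol in electronic energy above the complex of the two partners at B3LYP-D3(BJ)/def2-SVP in the gas phase. Beside it stands a barrier of 12.3 kcal/mol in electronic energy above the complex of the two partners at ωB97M-V/def2-TZVP//B3LYP-D3(BJ)/def2-SVP in the gas phase.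

The transition state is s-cis: the oxygen of the carbonyl group on C6 stands on the same side of its bond to C6 as the double bond C7-C6, and the reacting atoms form a ring of five atoms.

Is this transition state early or late? Early or late is judged here by the bond orders: on average the two forming bonds have come 20% of their way at the transition state (early under 40%, late over 60%), which makes it early; the place on the way, in per cent of the stretch, is a second measure.

Do C3-C7 and O9-C6 change together or one after the other? Along the path C3-C7 changes before O9-C6. C3-C7 has made half of its change by 38% of the stretch of the path in which the bonds change, and O9-C6 has made half of its change by 59% of that stretch. Along the path the bonds change in one stage.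

Beyond the saddle point the same two labels, C3-C7 and O9-C6, are the ones to read: at 76% of the stretch of the path in which the bonds change, the electronic energy at B3LYP-D3(BJ)/def2-SVP in the gas phase is 22.3 kcal/mol below the complex of the two partners, with C3-C7 at 1.56 Å (bond order 0.94), O9-C6 at 1.96 Å (0.60).

From the point at 76% of that stretch the energy has 21.9 kcal/mol yet to fall to the minimum at the product end of the path. The computed step has a reaction energy that comes to -44.2 kcal/mol in electronic energy between the minima at the two ends of the path at B3LYP-D3(BJ)/def2-SVP in the gas phase. This step's reaction energy is better taken from ωB97M-V/def2-TZVP, which on the same geometries gives -54.5 kcal/mol.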